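Which bonds change in this step, and where does the silyl group end up?

Start with the drawing, `COC(OC)[C@H:8]([SiH3:4])[C:2](C)=[O:7]>>COC(OC)/[CH:8]=[C:2](\C)[O:7][SiH3:4]`. C8 carries the silyl group, whose silicon is Si4, along with one hydrogen and a dimethoxymethyl group, and its fourth bond goes to C2. C2 is a carbonyl carbon: it bears a methyl group and is double-bonded to O7. As drawn, from left to right, this step is a 1,3-shift of a silyl group from carbon to oxygen.

The reactant, `COC(OC)[C@H:8]([SiH3:4])[C:2](C)=[O:7]`, is a ketone with C8 drawn as a stereocentre. The product, `COC(/[CH:8]=[C:2](\C)[O:7][SiH3:4])OC`, is a silyl enol ether, and the two sides are isomers, with one molecule on each. Si4-O7 forms, and O7 becomes the link between C2 and silicon. Si4-C8 breaks. C8-C2 rises to a double bond, and C2-O7 drops to a single bond. In the product C8 has three neighbours: its hydrogen, the dimethoxymethyl carbon and C2. The new double bond is drawn with the methyl group on C2 on the same side as the dimethoxymethyl group on C8, and with O7 across from that group.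

Electronic energies in the gas phase are used throughout; reaction energies are differences between the reactant and the product, each at its lowest located minimum; both levels are run on one set of geometries, from B3LYP-D3(BJ)/def2-SVP. This step's reaction energy is -4.9 kcal/mol at B3LYP-D3(BJ)/def2-SVP and -7.6 kcal/mol at ωB97M-V/def2-TZVP: a shift of -2.7 kcal/mol. In this class, with 203 steps counted, the same change of level shifts the reaction energy by -1.8 kcal/mol in the median, by -2.6 kcal/mol to -0.4 kcal/mol in eight of ten; this step, one of those counted, lies under that span. For a further step of this class, its reaction energy at B3LYP-D3(BJ)/def2-SVP less 1.8 kcal/mol stands for the one at ωB97M-V/def2-TZVP, give or take 1.4 kcal/mol (how far that span reaches from its median); that margin is on the change of level alone. This step by the rule: -4.9 kcal/mol less 1.8 kcal/mol comes to -6.7 kcal/mol, against -7.6 kcal/mol at ωB97M-V/def2-TZVP, 0.9 kcal/mol away, inside the margin; a step beyond the span's end nearer the median can still lie inside the margin, which is the span's longer side.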